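I write the step down before I think about it: `CC(=O)O[C@H]1C(C)(C)[C@H:3]2[N:7]=[N:8][C@@H:5]1[CH:4]=[N:2]2>>CC(=O)O[C@H]1C(C)(C)[CH:3]=[N:2][CH:4]=[CH:5]1.[N:8]#[N:7]`. The forecaster thought the nitrogen molecule on the right would be the motive of the whole step.

As drawn, from left to right, this step is a retro-Diels-Alder loss of dinitrogen from the bicyclic adduct of an azine and an alkene.

I read the reactant atom by atom and commit to each reading. C3 and C5 are the bridgeheads. Three bridges join them. One is N7 and N8, held by a double bond. Another is C4 and N2, also held by a double bond. The third is a pair of saturated carbons: one bears the ester group, the other bears two methyl groups. The dimethyl carbon is bonded to C3. The ester-bearing carbon is bonded to C5. Each pair of bridges closes a six-membered ring.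

Now the changes. Two bonds break, C5-N8 and N7-C3. N7 and N8 leave as `[N:8]#[N:7]`. N8-N7 is drawn triple there. The remaining ring is `CC(=O)O[C@@H]1[CH:5]=[CH:4][N:2]=[CH:3]C1(C)C`, with six members. C3-N2 rises to a double bond. C5-C4 rises to a double bond. N2-C4 drops to a single bond. The ester-bearing carbon and the dimethyl carbon stay saturated. That settles the bookkeeping.

I go back to what the forecaster made of it. The forecaster reasoned that leaving a bicycle for a flat conjugated ring would add to the drive, though it was mistaken about the ring, which is puckered at its saturated carbons and conjugated only over its azadiene unit. It reasoned that so exergonic a step should keep its barrier down. It expected the transition state to be early. It argued that the new pi bonds would be only partly formed there. It pictured the nitrogen-nitrogen bond as still short of a triple bond at that point. It expected both breaking bonds to be stretched considerably. The forecaster thought the two bridgeheads would differ slightly. C3 would become an imine carbon and C5 an alkene carbon. It reasoned that the carbon-nitrogen double bond should form more readily than the carbon-carbon one. It expected the dimethyl neighbour to push the breaking at C3 along. It expected N7-C3 to end up a little longer than C5-N8 at the saddle point.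

I put that aside and turn to the calculation. The saddle point carries a single imaginary frequency of 489i cm-1. The path runs in one stage.

Energies come next. What follows is free energy (low modes after Grimme, 1 M) at ωB97M-V/def2-TZVP on geometries from B3LYP-D3(BJ)/def2-SVP in the gas phase, with each barrier counted from the minimum at the reactant end of the path, wherever nothing else is named. I take the two ends of the path before the pass between them. The calculation gives a -43.3 kcal/mol reaction energy in free energy (low modes after Grimme, 1 M) between the minima at the two ends of the path at ωB97M-V/def2-TZVP//B3LYP-D3(BJ)/def2-SVP in the gas phase.

Now the height of the pass. Keeping the structures of the saddle point and of the minima on both sides as B3LYP-D3(BJ)/def2-SVP gave them, the barrier in free energy (low modes after Grimme, 1 M) above the minimum at the reactant end of the path in the gas phase is 4.6 kcal/mol at B3LYP-D3(BJ)/def2-SVP, 7.2 kcal/mol at M06-2X/6-31G(d), 7.1 kcal/mol at PBE0-D3(BJ)/def2-TZVP, 8.1 kcal/mol at ωB97X-D/def2-TZVP and 7.8 kcal/mol at ωB97M-V/def2-TZVP. The blind forecast of 23.0 kcal/mol for the barrier in free energy (low modes after Grimme, 1 M) above the minimum at the reactant end of the path at ωB97M-V/def2-TZVP//B3LYP-D3(BJ)/def2-SVP in the gas phase lies 15.2 kcal/mol over the calculated value.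

With the heights done, I go to the geometry, one bond at a time. I begin at C5 and N8. The optimised structures have C5-N8 measuring 1.52 Å at the reactant end of the path, then C5-N8 measuring 1.87 Å at the transition state. The forecast of 2.08 Å for C5-N8 is 0.21 Å longer than the calculated value.

On to the bond joining N7 and C3. Here I read N7-C3 measuring 1.51 Å at the reactant end of the path, then N7-C3 measuring 1.77 Å at the transition state. The forecast of 2.16 Å for N7-C3 is 0.39 Å longer than the calculated value. Set side by side, N7-C3 at the transition state, 1.77 Å, is shorter than C5-N8, 1.87 Å. The forecaster's guess that N7-C3 would be the longer bond does not hold.

Lengths alone leave me wanting a second measure. The bond orders are of Wiberg's kind, in the IAO basis and the charges are IAO charges, at B3LYP-D3(BJ)/def2-SVP. The breaking pair carries a bond order of 0.56 for C5-N8 at the transition state and a bond order of 0.61 for N7-C3. For the leaving nitrogens I find a bond order of 2.33 for N8-N7. Around the remaining ring the calculation has a bond order of 1.25 for C5-C4, a bond order of 1.25 for C3-N2 and a bond order of 1.59 for N2-C4.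

I check the charges atom by atom. I set C5 with a charge of -0.09 e at the reactant end of the path beside C5 with a charge of -0.12 e at the transition state. I set N8 with a charge of -0.09 e at the reactant end of the path beside N8 with a charge of -0.05 e at the transition state. I set N7 with a charge of -0.10 e at the reactant end of the path beside N7 with a charge of -0.06 e at the transition state. I set C3 with a charge of 0.04 e at the reactant end of the path beside C3 with a charge of 0.05 e at the transition state.

Now the motion at the saddle point. Of the stretching of the two breaking bonds in the imaginary mode, C5-N8 makes up 58%.

How far has the change gone? C5-N8 has covered 40% of the way to its product bond order at the transition state. N7-C3 has covered 34% of the way to its product bond order. The two breaking bonds have made 37% of their change in bond order on average. The blind forecast that the transition state would be early holds: the saddle point is early.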